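I start with what is drawn. `C/[CH:3]=[S+:4]/[O-:5]` carries a methyl group and a hydrogen on C3. C3 is double-bonded to S4. S4 carries O5, and the drawing puts the positive charge on S4 and the negative charge on O5. The other partner, `[CH:9]#[C:7]OC`, is a terminal alkyne. C7 bears the methoxy group through its oxygen, C9 bears a hydrogen, and a triple bond joins the two carbons.

Now the product, `CO[C:7]1=[CH:9][C@H:3](C)[S:4][O:5]1`. I trace its ring: C7, C9, C3, S4, O5, and back to C7. That makes five atoms. So two bonds form, C3-C9 and O5-C7. C3 keeps its methyl group and its hydrogen, and it is a stereocentre as drawn. C7 keeps the methoxy group, and C9 keeps its hydrogen. C3-S4 drops to a single bond. C9-C7 drops to a double bond. S4 and O5 stay bonded to each other, and neither carries a formal charge in the product.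

That gives me three things to settle. Where on the path does the transition state lie? How high is it? And do C3-C9 and O5-C7 change together or one after the other?

Energies and bond orders come next, so I fix my terms. Barriers are counted from the complex of the two partners; unless something else is named they are given in electronic energy, in the gas phase, at B3LYP-D3(BJ)/def2-SVP. The charges are IAO charges and the bond orders are of Wiberg's kind, in the IAO basis.

I go to the reactant end of the path and look at the two gaps that have to close, from C3 to C9 and from O5 to C7. 2% into the stretch of the path in which the bonds change, the electronic energy at B3LYP-D3(BJ)/def2-SVP in the gas phase stands at 7.4 kcal/mol above the complex of the two partners; C3-C9 is 2.48 Å long (bond order 0.09), O5-C7 is 3.24 Å long (0.03).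

Next I look for the saddle point. The transition state comes at 20% of the stretch of the path in which the bonds change. Now I want its height. The calculation gives a 13.6 kcal/mol barrier in electronic energy above the complex of the two partners at B3LYP-D3(BJ)/def2-SVP in the gas phase. Beside that number stands a 22.6 kcal/mol barrier in electronic energy above the complex of the two partners at ωB97M-V/def2-TZVP//B3LYP-D3(BJ)/def2-SVP in the gas phase. I also want to place this saddle point by the bonds themselves. Judged by how far the bond changes have come, the transition state is early.

Now the order of the two new bonds. Along the path C3-C9 changes before O5-C7. Where does each one pass its midpoint? C3-C9 reaches half of its change at 21% of the stretch of the path in which the bonds change, and O5-C7 reaches half of its change at 75% of that stretch. What lies between the two changes? The path runs in two stages through a single transition state, with no minimum between them.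

I walk on to the product end and look at the same two bonds in the ring. 98% into the stretch of the path in which the bonds change, the electronic energy at B3LYP-D3(BJ)/def2-SVP in the gas phase stands at 49.6 kcal/mol below the complex of the two partners; C3-C9 is 1.52 Å long (bond order 1.00), O5-C7 is 1.51 Å long (0.92).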